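What barrier and what reaction energy do three levels of theory give for the step `CCC(=O)/[CH:9]=[CH:2]/[CH:3]=[CH:4]\[CH:5]=[C:10]=[O:1]>>CCC(=O)[C@@H:9]1[CH:2]=[CH:3][CH:4]=[CH:5][C:10]1=[O:1]`, and how far do the results differ from level to level?

One bond has to be made, C10-C9, and none is broken outright. The new bond joins the ketene carbon C10 to C9, the chain carbon that carries the propanoyl group, and C9, C2, C3, C4, C5 and C10 then make up a six-membered ring. C10-C5, C4-C3 and C2-C9 each drop to a single bond. C5-C4 and C3-C2 each rise to a double bond. C9, drawn with one hydrogen on both sides, becomes a stereocentre in the ring.

The step drawn here, read from left to right, is a six-electron ring closure of a dienylketene to a cyclohexa-2,4-dienone.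

The saddle point of this step has the propanoyl carbonyl group s-cis to the reacting C2-C9 double bond. It and the minima on both sides were optimised at B3LYP-D3(BJ)/def2-SVP, and every other level below is a single point on those geometries. How high is the barrier at each level, and what reaction energy comes with it? How large is the shift of the barrier against the level of the geometry?

The level is B3LYP-D3(BJ)/def2-SVP in the gas phase and the energies are given in electronic energy, unless something else is named; a barrier is counted from the reactant at its lowest located minimum. The ring closure has to pass a barrier of 10.8 kcal/mol in electronic energy above the reactant at its lowest located minimum at B3LYP-D3(BJ)/def2-SVP in the gas phase. For the step as a whole, the calculation finds a -18.5 kcal/mol reaction energy in electronic energy between the separate, relaxed molecules of the two sides at B3LYP-D3(BJ)/def2-SVP in the gas phase.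

Two further levels remain. The next single point leaves the ring closure with a barrier of 14.6 kcal/mol in electronic energy above the reactant at its lowest located minimum at M06-2X/def2-TZVP//B3LYP-D3(BJ)/def2-SVP in the gas phase. As for the shift of the barrier, in electronic energy in the gas phase, the change from B3LYP-D3(BJ)/def2-SVP to M06-2X/def2-TZVP//B3LYP-D3(BJ)/def2-SVP raises the barrier, counted from the reactant at its lowest located minimum, by 3.8 kcal/mol. The step as a whole comes out with a -17.8 kcal/mol reaction energy in electronic energy between the separate, relaxed molecules of the two sides at M06-2X/def2-TZVP//B3LYP-D3(BJ)/def2-SVP in the gas phase.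

In the remaining single point, the ring closure has to pass a barrier of 14.6 kcal/mol in electronic energy above the reactant at its lowest located minimum at ωB97X-D/def2-TZVP//B3LYP-D3(BJ)/def2-SVP in the gas phase. Taken as a shift, in electronic energy in the gas phase, the change from B3LYP-D3(BJ)/def2-SVP to ωB97X-D/def2-TZVP//B3LYP-D3(BJ)/def2-SVP raises the barrier, counted from the reactant at its lowest located minimum, by 3.8 kcal/mol. The step as a whole closes the series with a -19.0 kcal/mol reaction energy in electronic energy between the separate, relaxed molecules of the two sides at ωB97X-D/def2-TZVP//B3LYP-D3(BJ)/def2-SVP in the gas phase.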